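In `COC[C@@H:9](C(=O)OC)[CH2:3][O:8][C:7](SC)=[S:2]>>COC[C:9](C(=O)OC)=[CH2:3].CS[C:7](=[O:8])[SH:2]`, C9 of the reactant bears H9, a methoxymethyl group and a methyl ester group, and it is bonded to the methylene carbon C3, which carries O8. O8 is bonded in turn to C7, the carbon of a dithiocarbonate group: C7 is double-bonded to the thione sulfur S2 and also bears a methylthio group. The step drawn here, read from left to right, is a Chugaev elimination. H9 passes from C9 to S2: H9-C9 breaks and H9-S2 forms. In the same step, C3-O8 breaks. At the saddle point the reacting atoms H9, C9, C3, O8, C7 and S2 form a ring of six atoms. C9-C3 rises to a double bond in the alkene `[CH2:3]=[C:9](COC)C(=O)OC`, where C3 is now a terminal methylene and C9 is no longer a stereocentre. In `CS[C:7](=[O:8])[SH:2]`, O8-C7 rises to a double bond, C7-S2 drops to a single bond and S2 bears the former H9. The geometries come from B3LYP-D3(BJ)/def2-SVP; the barriers, electronic energies in the gas phase, count from the reactant at its lowest located minimum. From M06-2X/def2-TZVP to ωB97M-V/def2-TZVP this step's barrier goes from 42.3 kcal/mol to 41.1 kcal/mol: by -1.2 kcal/mol. That move has a median of -1.6 kcal/mol in its class (105 steps computed alike) and runs from -2.0 kcal/mol to -1.1 kcal/mol in eight of ten: this step lies inside that span. Take the barrier at M06-2X/def2-TZVP of a next step computed alike and add the median of its class; the barrier at ωB97M-V/def2-TZVP should lie within 0.5 kcal/mol of that: in the class itself that held for eight of ten or more of the steps. Taken as it is, this step's barrier at M06-2X/def2-TZVP misses the one at ωB97M-V/def2-TZVP by 1.2 kcal/mol; with the median added it reads 40.7 kcal/mol and misses by 0.4 kcal/mol: within the allowance. The 105 steps counted include this step.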